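Let us put the reactant on the board, at the reactant end of the path: `O=[S@:6]1[CH2:5][CH:9]=[CH:2][C@H:7](C(F)F)[O:8]1`. We walk round its ring by the labels. S6 is bonded to C5, a methylene carbon; C5 is bonded to C9; C9 and C2 share the ring's double bond; C2 is bonded to C7, which carries one hydrogen and the difluoromethyl group; C7 is bonded to O8; and O8 is bonded back to S6. That is a six-membered ring with sulfur and oxygen side by side, and S6 also holds a further oxygen outside the ring. S6 and C7 are both drawn as stereocentres.

The whole step, as drawn, is `O=[S@:6]1[CH2:5][CH:9]=[CH:2][C@H:7](C(F)F)[O:8]1>>O=[S:6]=[O:8].FC(F)/[CH:7]=[CH:2]/[CH:9]=[CH2:5]`. The step drawn here, read from left to right, is a retro-hetero-Diels-Alder loss of sulfur dioxide from a sultine to a diene.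

Two bonds break in this drawing, C5-S6 and C7-O8. S6 and O8 leave with the outer oxygen as one small molecule, and the four carbons C5, C9, C2 and C7 remain as an open chain, with C5 as the methylene end and the difluoromethyl group on C7. The drawing also moves the double bonds: C9-C2 drops to a single bond, C5-C9 rises to a double bond, C2-C7 rises to a double bond, and O8-S6 rises to a double bond.

We want to follow this along the path, so we fix our terms. Bond orders are Wiberg bond orders in the IAO basis. As for the numbers, energies are given in electronic energy at B3LYP-D3(BJ)/def2-SVP in the gas phase, unless something else is named, and a barrier is counted from the minimum at the reactant end of the path.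

Two places take our attention now: C5-S6 on one side of the ring and C7-O8 on the other. 2% into the stretch of the path in which the bonds change, the electronic energy at B3LYP-D3(BJ)/def2-SVP in the gas phase stands at 4.8 kcal/mol above the minimum at the reactant end of the path; C5-S6 is 1.93 Å long (bond order 0.79), C7-O8 is 1.45 Å long (0.91).

Where does the transition state lie? The transition state lies at 45% of the stretch of the path in which the bonds change. The reacting atoms there form a ring of six atoms, and the arrangement is exo.

How high does the path reach at that point? The climb comes out as a 21.5 kcal/mol barrier in electronic energy above the minimum at the reactant end of the path at B3LYP-D3(BJ)/def2-SVP in the gas phase. Beside it stands a 27.6 kcal/mol barrier in electronic energy above the minimum at the reactant end of the path at ωB97M-V/def2-TZVP//B3LYP-D3(BJ)/def2-SVP in the gas phase.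

How far have the bond changes come at the transition state? Judged by how far the bond changes have come at the transition state, 55% on average (under 40% early, over 60% late), the transition state is central; the per cent of the stretch says where it lies on the way, which is another measure. The path runs in one stage.

We go back to the atoms C5, S6, C7 and O8, and read C5-S6 and C7-O8 once more. 98% into the stretch of the path in which the bonds change, the electronic energy at B3LYP-D3(BJ)/def2-SVP in the gas phase stands at 12.4 kcal/mol above the minimum at the reactant end of the path; C5-S6 is 2.79 Å long (bond order 0.10), C7-O8 is 2.54 Å long (0.05). At 98% of that stretch the path is not yet at its end: the energy there lies 2.6 kcal/mol above the minimum at the product end of the path. The step as drawn carries a reaction energy in electronic energy between the minima at the two ends of the path at B3LYP-D3(BJ)/def2-SVP in the gas phase that comes to 9.8 kcal/mol.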